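Take nothing on trust and start with what is drawn: `C[Si](C)(C)[c:7]1o[cH:8][cH:5][cH:2]1.FC(F)[CH:9]=[O:3]>>C[Si](C)(C)[C@:7]12O[C@H:8]([CH:5]=[CH:2]1)[C@H:9](C(F)F)[O:3]2`. In the five-membered ring, C7 carries the trimethylsilyl group and is bonded to the ring oxygen; C8, on the other side of that oxygen, carries a hydrogen. In the second molecule, C9 bears the difluoromethyl group and a hydrogen and is double-bonded to O3.

As drawn, from left to right, this step is a hetero-Diels-Alder reaction of a diene with a heterodienophile.

What has to change? Two bonds form, C8-C9 and C7-O3. C9-O3 drops to a single bond, C8-C5 and C2-C7 each drop to a single bond, and C5-C2 rises to a double bond.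

Where do the structures behind any energy come from? The saddle point and the minima on both sides were optimised at B3LYP-D3(BJ)/def2-SVP. The saddle point is endo, with the difluoromethyl group as the reference group, and there the reacting atoms form a ring of six atoms. Two questions remain open. How high is the barrier at the level that found these structures? And what number does each other level give for the same structures?

A word before any energy: the setting, unless another is named: electronic energy, B3LYP-D3(BJ)/def2-SVP, the gas phase, with a barrier measured from the separated molecules. For the first question, the calculation gives a 12.6 kcal/mol barrier at B3LYP-D3(BJ)/def2-SVP in the gas phase, in electronic energy, above the separated molecules.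

That is one level, and a sceptic asks for the others. The first single point on these structures yields a 19.4 kcal/mol barrier at B3LYP/6-31G(d)//B3LYP-D3(BJ)/def2-SVP in the gas phase, in electronic energy, above the separated molecules. A second single point brings a 14.8 kcal/mol barrier at M06-2X/6-311+G(d,p)//B3LYP-D3(BJ)/def2-SVP in the gas phase, in electronic energy, above the separated molecules. The third arrives at a 16.4 kcal/mol barrier at ωB97X-D/6-311+G(d,p)//B3LYP-D3(BJ)/def2-SVP in the gas phase, in electronic energy, above the separated molecules.

Now the reaction energies. What is the balance between the two sides of the step? The level of the optimisation assigns the step a reaction energy of 2.6 kcal/mol at B3LYP-D3(BJ)/def2-SVP in the gas phase, in electronic energy, between the separate, relaxed molecules of the two sides. The first single point yields a reaction energy of 8.7 kcal/mol at B3LYP/6-31G(d)//B3LYP-D3(BJ)/def2-SVP in the gas phase, in electronic energy, between the separate, relaxed molecules of the two sides. The second brings a reaction energy of -0.9 kcal/mol at M06-2X/6-311+G(d,p)//B3LYP-D3(BJ)/def2-SVP in the gas phase, in electronic energy, between the separate, relaxed molecules of the two sides. The third arrives at a reaction energy of 1.8 kcal/mol at ωB97X-D/6-311+G(d,p)//B3LYP-D3(BJ)/def2-SVP in the gas phase, in electronic energy, between the separate, relaxed molecules of the two sides.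

One thing is still to be pinned down: how far does each barrier stand from the one at the level of the optimisation, and in which direction? Take the single points in the same order. For the first, from B3LYP-D3(BJ)/def2-SVP to B3LYP/6-31G(d)//B3LYP-D3(BJ)/def2-SVP the barrier, counted from the separated molecules, rises by 6.8 kcal/mol; both barriers are in electronic energy in the gas phase. For the second, from B3LYP-D3(BJ)/def2-SVP to M06-2X/6-311+G(d,p)//B3LYP-D3(BJ)/def2-SVP the barrier, counted from the separated molecules, rises by 2.2 kcal/mol; both barriers are in electronic energy in the gas phase. For the third, from B3LYP-D3(BJ)/def2-SVP to ωB97X-D/6-311+G(d,p)//B3LYP-D3(BJ)/def2-SVP the barrier, counted from the separated molecules, rises by 3.8 kcal/mol; both barriers are in electronic energy in the gas phase.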